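`COC(=O)[C@@H]1C[C@@H:1]2[N:2]=[N:4][C@H:6]1[CH:5]=[N:7]2>>COC(=O)[C@@H]1C[CH:1]=[N:7][CH:5]=[CH:6]1.[N:4]#[N:2]`

`CC(C)(C)[C@H]1C[C@H:1]2[N:2]=[N:4][C@@H:6]1[CH:5]=[N:7]2>>CC(C)(C)[C@H]1C[CH:1]=[N:7][CH:5]=[CH:6]1.[N:4]#[N:2]`

As drawn, from left to right, either reaction is a retro-Diels-Alder loss of dinitrogen from the bridged adduct of an azine and an alkene or allene.

A single substituent separates the two structures: the methoxycarbonyl member carries a methoxycarbonyl group on the ring carbon where the tert-butyl member carries a tert-butyl group, and the rest of the skeleton is common to both. Each reactant is a bicycle with bridgeheads C1 and C6, joined by three bridges of two atoms each. One bridge is N2 and N4, drawn with a double bond between them; the second is C5 and N7, also drawn with a double bond; the third is a methylene and the substituted carbon. That substituted carbon is bonded directly to C6 and to the methylene, and the methylene is bonded to C1. The changed group therefore stands next to a reacting atom, on a carbon that neither gains nor loses a bond in the ring.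

In both reactions two bonds break, C6-N4 and N2-C1. N2 and N4 leave as dinitrogen, drawn with a triple bond. In the remaining skeleton, C6-C5 rises to a double bond, C1-N7 rises to a double bond and N7-C5 drops to a single bond. The second product is the six-membered ring of C1, N7, C5, C6, the substituted carbon and the methylene, with the group still on its saturated carbon.

The barriers are given in electronic energy, in the gas phase; at 1.0 kcal/mol or less a gap counts as too close to call; the geometries come from B3LYP-D3(BJ)/def2-SVP for both levels; for either member a barrier is the height above the reactant at its lowest located minimum.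

The methoxycarbonyl member comes to a barrier of 7.4 kcal/mol at B3LYP-D3(BJ)/def2-SVP, the tert-butyl member to one of 9.3 kcal/mol; the methoxycarbonyl member's is the lower by 1.9 kcal/mol.

At ωB97M-V/def2-TZVP the calculation gives 10.8 kcal/mol for the methoxycarbonyl member and 12.9 kcal/mol for the tert-butyl member; the gap is 2.1 kcal/mol, and the lower barrier is the methoxycarbonyl member's.

The methoxycarbonyl member's barrier moves by +3.4 kcal/mol from B3LYP-D3(BJ)/def2-SVP to ωB97M-V/def2-TZVP, the tert-butyl member's by +3.6 kcal/mol; the gap between the two, counted as the tert-butyl member's barrier less the methoxycarbonyl member's, changes from +1.9 kcal/mol to +2.1 kcal/mol, by 0.2 kcal/mol.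

Across 416 counted pairs of 385 reactions in this class, a barrier's move has a median size of 3.4 kcal/mol, a gap's move one of 0.2 kcal/mol, and eight of ten gaps move by no more than 0.4 kcal/mol; where the gap is called at B3LYP-D3(BJ)/def2-SVP, in 71 pairs, the order holds at ωB97M-V/def2-TZVP in 56, turns in none and is too close to call in 15; this pair is one of those counted.

When a further pair of the class is taken up, carry the gap over from B3LYP-D3(BJ)/def2-SVP to ωB97M-V/def2-TZVP unchanged and allow 0.4 kcal/mol, which covers eight cases of ten; a single barrier is another matter: its median move, 3.4 kcal/mol, is at least twice the gap's, 0.2 kcal/mol; the 0.4 kcal/mol comes from the spread of the gaps' moves and says nothing of the error of either level.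

This pair's gap moves by 0.2 kcal/mol, within the allowance of 0.4 kcal/mol; the methoxycarbonyl member has the lower barrier at B3LYP-D3(BJ)/def2-SVP and at ωB97M-V/def2-TZVP alike: the order holds.

How often such an estimate holds was counted on some computed cases of the class; for further cases it may hold less often.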